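In `[CH:3]#[N+:1][S-:9].C1C[C:2](=[O:8])C1>>C1C[C:2]2(C1)[S:9][N:1]=[CH:3][O:8]2` the groups on the atoms that react can be read straight from the drawing: C3 carries one hydrogen and is triply bonded to N1, and C2 is a carbonyl carbon with a methylene group on either side of it. The step drawn here, read from left to right, is a 1,3-dipolar cycloaddition of a nitrile sulfide to a carbonyl group.

The nitrile sulfide `[CH:3]#[N+:1][S-:9]` is a string of three heavy atoms, C3, N1 and S9. N1 stands in the middle with a formal positive charge, and S9 stands at the end with a formal negative charge and no other substituent. The ketone `[O:8]=[C:2]1CCC1` is cyclobutanone, a four-membered ring of carbons. One of these carbons, C2, is doubly bonded to O8, and three methylene groups make up the rest of the ring. The ring carries no substituent.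

The two ends of the nitrile sulfide meet the two atoms of the carbonyl group. C3 bonds to the carbonyl oxygen, and the new bond is C3-O8. S9 bonds to the carbonyl carbon, and the new bond is S9-C2. Two bonds form in this step, and none breaks as drawn. C3-N1 drops to a double bond. O8-C2 drops to a single bond. The nitrogen-sulfur bond is drawn single on both sides of the arrow, and the formal charges are gone on the right.

The product `[CH:3]1=[N:1][S:9][C:2]2(CCC2)[O:8]1` holds a new five-membered ring made of C2, S9, N1, C3 and O8. C2 is now a spiro carbon shared by the four-membered ring and the new ring, and it bears both sulfur and oxygen. C3 bears its hydrogen, O8 and a double bond to N1.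

Gas phase, electronic energies, barriers from the separated molecules; the geometries come from B3LYP-D3(BJ)/def2-SVP. Between B3LYP/def2-SVP and B3LYP-D3(BJ)/def2-SVP this step's barrier moves by -6.0 kcal/mol: from 12.5 kcal/mol to 6.5 kcal/mol. Of its class 42 steps are computed alike: for them that move has a median of -7.5 kcal/mol, and eight of ten lie between -8.9 kcal/mol and -5.9 kcal/mol: this step lies inside that span. For a next step of this class computed alike: add the class's median to the barrier at B3LYP/def2-SVP and allow for 1.6 kcal/mol: in eight of ten or more of these steps the sum lay that near the barrier at B3LYP-D3(BJ)/def2-SVP. For this step too the sum came within the allowance: 5.0 kcal/mol, 1.5 kcal/mol from its barrier at B3LYP-D3(BJ)/def2-SVP; with nothing added the two barriers lie 6.0 kcal/mol apart; this step is itself among the 42 steps counted.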